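In `C[C:5](=O)[CH:8](O)N[C:6](N)=[O:1]>>C[C:5](=O)[O:1][C:6]1(N)N[CH:8]1O`, C8-C6 forms, C5-O1 forms and C8-C5 breaks, and C6-O1 drops to a single bond. The class of this step gathers steps that start from one molecule, drawn from two public data sets and recomputed alike, in each of which, as here, a carbon-carbon bond forms, a carbon-oxygen bond forms, a carbon-carbon bond breaks and a carbon-oxygen double bond becomes a single bond. For the class it counts which bonds change and which of them share an atom, nothing else in the molecule; no member has more than 10 non-hydrogen atoms.

The reactant is an open-chain urea with one substituted nitrogen. C5 is a ketone carbon: it carries a methyl group and a doubly bonded oxygen, and its third bond runs to C8. C8 carries one hydrogen, a hydroxyl group and the nitrogen that links it to C6. C6 is the urea carbon, bearing that linking nitrogen, a terminal amino group and O1 as its doubly bonded oxygen. The chain from C5 to C6 runs through C8 and the linking nitrogen, and O1 has no bond to C5 in the reactant. The new feature of the product is a three-membered ring, made of C6, C8 and the nitrogen between them. C6 now bears the amino group and O1 besides its two ring bonds, and C8 bears its hydrogen and its hydroxyl group besides its own two. O1 bridges C6 and C5, and C5, with its methyl group and doubly bonded oxygen, is the carbonyl carbon of an ester group.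

Barriers from the minimum at the reactant end of the path, in electronic energy, in the gas phase, on geometries optimised at B3LYP-D3(BJ)/def2-SVP. The barrier of this step: 82.2 kcal/mol at B3LYP-D3(BJ)/def2-SVP; 80.5 kcal/mol at ωB97M-V/def2-TZVP; the move, -1.7 kcal/mol. Of its class 119 steps are computed alike: for them that move has a median of -0.3 kcal/mol, and eight of ten lie between -3.0 kcal/mol and +3.2 kcal/mol: this step lies inside that span. A small median move, -0.3 kcal/mol: the allowance is what to mind; for a next step computed alike expect the barrier at ωB97M-V/def2-TZVP within 3.5 kcal/mol of its barrier at B3LYP-D3(BJ)/def2-SVP plus the class's median: in the class itself that held for eight of ten or more of the steps. 1.7 kcal/mol is this step's miss with nothing added, 1.4 kcal/mol its miss with the median added (82.2 kcal/mol gives 81.9 kcal/mol, against 80.5 kcal/mol at ωB97M-V/def2-TZVP); the second is within the allowance. This step belongs to the 119 steps counted.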